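Student: How much does the barrier of this rearrangement depend on the level at which it is evaluated?

Tutor: Start with the bonds. In `Brc1ccc([C:3]#[C:5][CH2:8][O:4][CH:2]=[CH2:9])cc1` the bond C9-C3 forms, and the bond O4-C8 breaks. Around these two events the drawn bond orders shift. C2-O4 rises to a double bond, and C9-C2 drops to a single bond. C8-C5 rises to a double bond, and the triple bond C5-C3 drops to a double bond. What comes out is `Brc1ccc([C:3]([CH2:9][CH:2]=[O:4])=[C:5]=[CH2:8])cc1`: C3 now carries the methylene C9 with its aldehyde group, and C3, C5 and C8 make up an allene. The bromophenyl group stays on C3 throughout. At the saddle point the reacting atoms form a ring of six atoms: C3, C5, C8, O4, C2 and C9.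

Now to your question, which needs an energy and a convention for it. Here the level is B3LYP-D3(BJ)/def2-SVP in the gas phase and the energies are given in electronic energy, unless something else is named; a barrier is counted from the minimum at the reactant end of the path. The saddle point and the minima on both sides were optimised at that level; every other level is a single point on those geometries. Two things are open. What does leaving the geometry's own level do to the barrier? And how high is the barrier at each level?

The shifts come before the barriers, one level after another. For the small Pople basis, in electronic energy in the gas phase, the change from B3LYP-D3(BJ)/def2-SVP to M06-2X/6-31G(d)//B3LYP-D3(BJ)/def2-SVP raises the barrier, counted from the minimum at the reactant end of the path, by 5.1 kcal/mol. With the triple-zeta basis, in electronic energy in the gas phase, the change from B3LYP-D3(BJ)/def2-SVP to M06-2X/def2-TZVP//B3LYP-D3(BJ)/def2-SVP raises the barrier, counted from the minimum at the reactant end of the path, by 6.2 kcal/mol. Turning to the next name, in electronic energy in the gas phase, the change from B3LYP-D3(BJ)/def2-SVP to PBE0-D3(BJ)/def2-TZVP//B3LYP-D3(BJ)/def2-SVP moves the barrier, counted from the minimum at the reactant end of the path, by 0.9 kcal/mol, which counts as about the same. Next, in electronic energy in the gas phase, the change from B3LYP-D3(BJ)/def2-SVP to ωB97M-V/def2-TZVP//B3LYP-D3(BJ)/def2-SVP raises the barrier, counted from the minimum at the reactant end of the path, by 4.8 kcal/mol. Finally, in electronic energy in the gas phase, the change from B3LYP-D3(BJ)/def2-SVP to ωB97X-D/def2-SVP//B3LYP-D3(BJ)/def2-SVP raises the barrier, counted from the minimum at the reactant end of the path, by 6.5 kcal/mol.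

So a barrier for this step is always a barrier at a named level. The values themselves stand side by side for this one saddle point: the barrier in electronic energy above the minimum at the reactant end of the path in the gas phase, always with the saddle point and the minima on both sides as optimised at B3LYP-D3(BJ)/def2-SVP, comes to 28.1 kcal/mol at B3LYP-D3(BJ)/def2-SVP, 33.2 kcal/mol at M06-2X/6-31G(d), 34.3 kcal/mol at M06-2X/def2-TZVP, 29.1 kcal/mol at PBE0-D3(BJ)/def2-TZVP, 32.9 kcal/mol at ωB97M-V/def2-TZVP and 34.6 kcal/mol at ωB97X-D/def2-SVP.

The other end of the path remains, the aldehyde with its allene. At the geometry's own level the calculation finds a reaction energy in electronic energy between the minima at the two ends of the path at B3LYP-D3(BJ)/def2-SVP in the gas phase that comes to -21.1 kcal/mol. The single points yield a reaction energy in electronic energy between the minima at the two ends of the path at M06-2X/6-31G(d)//B3LYP-D3(BJ)/def2-SVP in the gas phase that comes to -19.6 kcal/mol, and then a reaction energy in electronic energy between the minima at the two ends of the path at M06-2X/def2-TZVP//B3LYP-D3(BJ)/def2-SVP in the gas phase that comes to -17.8 kcal/mol. For the next level the computed result is a reaction energy in electronic energy between the minima at the two ends of the path at PBE0-D3(BJ)/def2-TZVP//B3LYP-D3(BJ)/def2-SVP in the gas phase that comes to -21.6 kcal/mol. The remaining two levels bring a reaction energy in electronic energy between the minima at the two ends of the path at ωB97M-V/def2-TZVP//B3LYP-D3(BJ)/def2-SVP in the gas phase that comes to -20.6 kcal/mol and a reaction energy in electronic energy between the minima at the two ends of the path at ωB97X-D/def2-SVP//B3LYP-D3(BJ)/def2-SVP in the gas phase that comes to -22.2 kcal/mol.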